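On first seeing `C[C:7](=[CH2:4])[C:1](F)=[CH2:8].Fc1cccc([CH:5]=[O:3])c1>>C[C:7]1=[C:1](F)[CH2:8][C@@H:5](c2cccc(F)c2)[O:3][CH2:4]1`, the forecaster thought that an aldehyde should be a poor partner for a diene. The forecaster reasoned that a diene carrying only a methyl group and a fluorine on its inner carbons should not be strongly activated either. It reasoned that the fluorine on C1 should make C8 the more nucleophilic terminus. The forecaster thought that the fluorine on the aryl ring should lower the electron density at C5 somewhat and help the carbon-carbon bond along. The forecaster judged that the barrier should stay in the range of uncatalysed reactions of carbonyl groups with dienes, and that a single value for the enthalpy of activation could be named on those grounds. The forecaster expected C8-C5 to be the more advanced bond at the saddle point because it would join the nucleophilic terminus to the electrophilic carbonyl carbon. It reasoned that C4-O3 should trail because the oxygen lone pair would engage only once charge had built at C4. The forecaster pictured both bonds still long and the diene only partly flattened toward the product ring, and it concluded that the transition state should be central along the path.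

The step drawn here, read from left to right, is a hetero-Diels-Alder reaction of a diene with a heterodienophile.

Partner A is `[CH2:4]=[C:7](C)[C:1](=[CH2:8])F`, which bears C1, C4, C7 and C8, and partner B is `[O:3]=[CH:5]c1cccc(F)c1`, which bears O3 and C5. In partner A, C8 and C4 are the two methylene ends, with the fluorine on C1 and the methyl group on C7. In partner B, C5 is the aldehyde carbon, bearing the fluorinated aryl ring, and O3 is its oxygen. Two bonds form, C8-C5 and C4-O3, and the product is a six-membered ring. In the drawing, C5-O3 drops to a single bond, C8-C1 and C7-C4 drop to single bonds, and C1-C7 rises to a double bond. The path discussed here is the endo one.

Does the calculation find an intermediate on the way? Along the path the bonds change in one stage. The optimised saddle point has C8-C5 measuring 2.04 Å at the transition state. The forecast of 2.05 Å for C8-C5 is 0.01 Å longer than the calculated value and counts as a hit. At the oxygen end of the forming ring, the same structure has C4-O3 measuring 2.00 Å. The forecast of 2.35 Å for C4-O3 is 0.35 Å longer than the calculated value. For scale, the path closes with C8-C5 measuring 1.53 Å at the product end of the path, beside C4-O3 measuring 1.41 Å.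

Lengths alone give no measure of progress, and a second measure comes in here: by bond order is meant the Wiberg bond order in the IAO basis, by charge the IAO charge, at B3LYP-D3(BJ)/def2-SVP. The two forming contacts stand at a bond order of 0.48 for C8-C5 at the transition state and a bond order of 0.39 for C4-O3. Along the chain of the diene the saddle point carries a bond order of 1.34 for C8-C1, a bond order of 1.36 for C1-C7 and a bond order of 1.43 for C7-C4. The aldehyde's carbon-oxygen bond shows a bond order of 1.39 for C5-O3. Expressed as progress, C8-C5 has covered 49% of the way to its product bond order, and C4-O3 has covered 39% of the way to its product bond order. On average the two forming bonds stand at 44% of their change in bond order. Now the place of the saddle point along the path: the blind forecast that the transition state would be central holds: the transition state is central.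

For the energies that come next, unless the sentence names something else, read every energy as enthalpy at ωB97M-V/def2-TZVP on geometries from B3LYP-D3(BJ)/def2-SVP in the gas phase and every barrier as measured from the separated molecules. The frontier orbitals of the first molecule are the HOMO of partner A at -6.6 eV at B3LYP-D3(BJ)/def2-SVP and the LUMO of partner A at -0.9 eV at B3LYP-D3(BJ)/def2-SVP. Those of the second are the HOMO of partner B at -7.3 eV at B3LYP-D3(BJ)/def2-SVP and the LUMO of partner B at -2.2 eV at B3LYP-D3(BJ)/def2-SVP. Across the two molecules, the gap from the HOMO of partner A to the LUMO of partner B at B3LYP-D3(BJ)/def2-SVP, 4.4 eV, is smaller than the gap from the HOMO of partner B to the LUMO of partner A at B3LYP-D3(BJ)/def2-SVP, 6.4 eV. Charge moves between them in the same sense: partner A has given up 0.23 e of charge at the transition state, and partner B has taken up 0.23 e of charge at the transition state.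

Bringing the two molecules into their saddle-point shapes has its price, and the electronic distortion energy of partner B at B3LYP-D3(BJ)/def2-SVP in the gas phase, 13.6 kcal/mol, is smaller than that of partner A, 28.4 kcal/mol. Set against that cost is an electronic interaction energy of -23.3 kcal/mol between the two distorted partners at the transition state at B3LYP-D3(BJ)/def2-SVP in the gas phase. The step as a whole comes with a reaction energy of -21.5 kcal/mol between the separate, relaxed molecules of the two sides, in enthalpy at ωB97M-V/def2-TZVP//B3LYP-D3(BJ)/def2-SVP in the gas phase. A continuum medium can be tried on the barrier as well: going from the gas phase to the SMD (solvation model based on density) continuum model of toluene at B3LYP-D3(BJ)/def2-SVP, in electronic energy, moves the barrier, counted from the separated molecules, by 0.6 kcal/mol: the two values count as about the same. There remains the height of the climb in the gas phase, where keeping the structures of the saddle point and of the minima on both sides as B3LYP-D3(BJ)/def2-SVP gave them, the barrier in enthalpy above the separated molecules in the gas phase is 19.4 kcal/mol at B3LYP-D3(BJ)/def2-SVP, 28.9 kcal/mol at B3LYP/6-31G(d), 20.3 kcal/mol at PBE0-D3(BJ)/def2-TZVP, 22.1 kcal/mol at ωB97X-D/def2-SVP and 24.8 kcal/mol at ωB97M-V/def2-TZVP. The blind forecast of 27.0 kcal/mol for the barrier in enthalpy above the separated molecules at ωB97M-V/def2-TZVP//B3LYP-D3(BJ)/def2-SVP in the gas phase lies 2.2 kcal/mol over the calculated value.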